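`O=[C:1](O)[N:4](O)[C:8](O)=[O:5]`

Bonds to track: C1-O5 forms and N4-C1 breaks. That is the whole skeleton change, so the carboxyl carbon C1 leaves the nitrogen and ends up on the carbonyl oxygen of the neighbouring carboxyl group. Written out with labels, the step is `O=[C:1](O)[N:4](O)[C:8](O)=[O:5]>>O=[C:1](O)[O:5]/[C:8](O)=[N:4]/O`.

Reading the reactant `O=[C:1](O)[N:4](O)[C:8](O)=[O:5]`: N4 carries a hydroxyl group and two carboxyl groups, one through C1 and one through C8. O5 is the doubly bonded oxygen on C8. In the product `O=[C:1](O)[O:5]/[C:8](O)=[N:4]/O`, O5 bridges C1 and C8, and N4 keeps its hydroxyl group. The drawn structures also show the bookkeeping around C8: N4-C8 rises to a double bond, and C8-O5 drops to a single bond. The atoms involved are C1, N4, C8 and O5, and at the saddle point these reacting atoms form a ring of four atoms.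

Note to self on how the numbers were made: the saddle point and the minima on both sides were optimised at B3LYP-D3(BJ)/def2-SVP in the gas phase; every other level is a single point on those structures. Convention for everything below: unless something else is named, an energy here is an electronic energy at B3LYP-D3(BJ)/def2-SVP in the gas phase, and a barrier is counted from the minimum at the reactant end of the path.

Three questions are open. How high is the climb for moving C1 across this four-atom ring? What does the dispersion term contribute to it? How far does the number differ once the level is exchanged?

Shifts come before the barriers. For the dispersion term, at B3LYP-D3(BJ)/def2-SVP, in electronic energy, the D3(BJ) dispersion term moves the barrier, counted from the minimum at the reactant end of the path, by 0.5 kcal/mol, which counts as about the same. Next, going to the second functional with the triple-zeta basis, in electronic energy in the gas phase, the change from B3LYP-D3(BJ)/def2-SVP to M06-2X/def2-TZVP//B3LYP-D3(BJ)/def2-SVP moves the barrier, counted from the minimum at the reactant end of the path, by 0.7 kcal/mol, which counts as about the same. For the third, in electronic energy in the gas phase, the change from B3LYP-D3(BJ)/def2-SVP to ωB97M-V/def2-TZVP//B3LYP-D3(BJ)/def2-SVP lowers the barrier, counted from the minimum at the reactant end of the path, by 2.5 kcal/mol.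

Now the barriers themselves, same order of levels: keeping the structures of the saddle point and of the minima on both sides as B3LYP-D3(BJ)/def2-SVP gave them, the barrier in electronic energy above the minimum at the reactant end of the path in the gas phase is 46.1 kcal/mol at B3LYP-D3(BJ)/def2-SVP, 45.6 kcal/mol at B3LYP/def2-SVP, 45.5 kcal/mol at M06-2X/def2-TZVP and 43.6 kcal/mol at ωB97M-V/def2-TZVP.

And where does the product minimum lie relative to the reactant minimum? At the geometry's own level the calculation finds a reaction energy of 15.7 kcal/mol in electronic energy between the minima at the two ends of the path at B3LYP-D3(BJ)/def2-SVP in the gas phase. Leaving the dispersion term out, I get a reaction energy of 15.0 kcal/mol in electronic energy between the minima at the two ends of the path at B3LYP/def2-SVP//B3LYP-D3(BJ)/def2-SVP in the gas phase. The next single points yield a reaction energy of 11.3 kcal/mol in electronic energy between the minima at the two ends of the path at M06-2X/def2-TZVP//B3LYP-D3(BJ)/def2-SVP in the gas phase. The final entry for my notes is a reaction energy of 12.1 kcal/mol in electronic energy between the minima at the two ends of the path at ωB97M-V/def2-TZVP//B3LYP-D3(BJ)/def2-SVP in the gas phase.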